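`C[C:3](=[CH2:4])/[CH:7]=[CH:8]/Cl.C[C:6]#[C:2]C#N>>C[C:3]1=[CH:7][C@H:8](Cl)[C:2](C#N)=[C:6](C)[CH2:4]1`

`CS/[CH:8]=[CH:7]/[C:3](C)=[CH2:4].C[C:6]#[C:2]C#N>>CS[C@H:8]1[CH:7]=[C:3](C)[CH2:4][C:6](C)=[C:2]1C#N`

Read from left to right, both reactions drawn here are of one class: each is a Diels-Alder reaction with an alkyne as the dienophile.

The single change between the two structures is the group on C8: a chlorine atom in the chloro member, a methylthio group bound through sulfur in the methylthio member. The rest of the drawing is shared. Each diene is a chain of four carbons, C4, C3, C7 and C8, with double bonds at C4-C3 and C7-C8; C4 is a methylene end, C3 carries a methyl group, and C8 carries the varied group and one hydrogen. The dienophile is the same alkyne in both: C6 and C2 share the triple bond, with a methyl group on C6 and a cyano group on C2. Two bonds form, C4-C6 and C8-C2, and no bond breaks outright. C4-C3 and C7-C8 drop to single bonds, C3-C7 rises to a double bond, and C6-C2 drops to a double bond. The varied group sits directly on a reacting atom, C8, which gains the new bond C8-C2. Each product is a six-membered ring of C3, C7, C8, C2, C6 and C4, with double bonds at C3-C7 and C6-C2, and C8 is now a saturated ring carbon still holding the varied group.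

A gap is called only where it is larger than 1.0 kcal/mol; the level B3LYP-D3(BJ)/def2-SVP and the gas phase apply to every barrier here; either member's barrier starts from the separated molecules; each structure is optimised at B3LYP-D3(BJ)/def2-SVP, and the harmonic frequencies are computed on it at the same level; the free energies are for 298.15 K, each molecule taken as an ideal gas at 1 atm; from two separated molecules a barrier in free energy also counts the free motion that is lost when the two move as one at the saddle point, which the electronic energy leaves out.

In electronic energy, the chloro member has a barrier of 17.0 kcal/mol and the methylthio member one of 12.2 kcal/mol; between the two lies a gap of 4.8 kcal/mol, the methylthio member being the lower.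

For the chloro member the barrier in free energy is 29.5 kcal/mol, for the methylthio member it is 25.7 kcal/mol: the methylthio member has the lower barrier, by 3.8 kcal/mol.

Going from electronic energy to free energy, the barrier of the chloro member moves by +12.5 kcal/mol, that of the methylthio member by +13.5 kcal/mol; the gap between the two, counted as the methylthio member's barrier less the chloro member's, changes from -4.8 kcal/mol to -3.8 kcal/mol, by 1.0 kcal/mol.

With 215 pairs of 239 reactions of this class counted, the sizes of the moves have these medians: 12.5 kcal/mol for a barrier, 0.4 kcal/mol for a gap; for eight of ten gaps the move is 0.7 kcal/mol or less; of the 138 pairs with a called gap in electronic energy the order is the same in free energy for 126, the other way round for none and too close to call for 12; this pair is one of those counted.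

As for a further pair of this class, the estimate of the gap in free energy is the gap in electronic energy, to within 0.7 kcal/mol in eight cases of ten; against a gap's 0.4 kcal/mol, a barrier's own median move is 12.5 kcal/mol: twice as much or more; these numbers are on the change of the kind of energy alone, not on how true the harmonic treatment is.

Worked on this pair: a move of 1.0 kcal/mol, beyond the allowance of 0.7 kcal/mol; and the order stands: the lower barrier is the methylthio member's in electronic energy and in free energy.

How often such an estimate holds was counted on some computed cases of the class; for further cases it may hold less often.

On the same geometries the more reliable ωB97M-V/def2-TZVP gives electronic barriers of 24.1 kcal/mol for the chloro member and 20.8 kcal/mol for the methylthio member.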